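`COc1cccc(/[CH:6]=[S+:3]/[O-:9])c1.C[C:8]#[C:2]Br>>COc1cccc([C@@H:6]2[S:3][O:9][C:8](C)=[C:2]2Br)c1`

`CC(C)/[CH:6]=[S+:3]/[O-:9].C[C:8]#[C:2]Br>>CC(C)[C@@H:6]1[S:3][O:9][C:8](C)=[C:2]1Br`

Each of the two reactions drawn here, read from left to right, is a 1,3-dipolar cycloaddition of a sulfine (a thiocarbonyl oxide) to an alkyne.

The two reactions differ in one group, the substituent on C6: in the 3-methoxyphenyl member C6 carries a benzene ring with a methoxy group meta to the point of attachment, and in the isopropyl member it carries the methine carbon of an isopropyl group. Everything else is drawn alike. Each sulfine is a chain of three atoms: C6, which also bears one hydrogen, is double-bonded to S3, and S3, with a formal positive charge, is bonded to O9, with a formal negative charge. The partner in both reactions is the same bromoalkyne: C2 carries bromine, C8 carries a methyl group, and a triple bond joins C2 and C8. Two bonds form: C6-C2 joins the carbon end of the sulfine to the bromine-bearing alkyne carbon, and O9-C8 joins the sulfine oxygen to the methyl-bearing alkyne carbon. No bond breaks as drawn. C6-S3 drops to a single bond, and C2-C8 is a double bond in the product. The changed group sits directly on a reacting atom, C6, which gains a bond to C2. Each product is a neutral five-membered ring of C6, S3, O9, C8 and C2, with a double bond between C2 and C8, bromine on C2 and methyl on C8; C6 is a stereocentre bearing the varied group and one hydrogen.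

The zero of both barriers is the separated molecules; the geometries come from B3LYP-D3(BJ)/def2-SVP for both levels; the kind of energy and the medium stay the same throughout: electronic energy, in the gas phase; a gap is called only where it is larger than 1.0 kcal/mol. At B3LYP-D3(BJ)/def2-SVP one finds a barrier of 8.4 kcal/mol for the 3-methoxyphenyl member and of 9.5 kcal/mol for the isopropyl member, a gap of 1.1 kcal/mol with the 3-methoxyphenyl member as the lower. The 3-methoxyphenyl member comes to a barrier of 17.9 kcal/mol at ωB97M-V/def2-TZVP, the isopropyl member to one of 20.1 kcal/mol: the 3-methoxyphenyl member has the lower barrier, by 2.2 kcal/mol. Between B3LYP-D3(BJ)/def2-SVP and ωB97M-V/def2-TZVP the two barriers move by +9.5 kcal/mol (the 3-methoxyphenyl member) and +10.6 kcal/mol (the isopropyl member); the isopropyl member's barrier less the 3-methoxyphenyl member's makes a gap of +1.1 kcal/mol before the change and of +2.2 kcal/mol after, a move of 1.1 kcal/mol. With 562 pairs of 457 reactions of this class counted, the median size of a barrier's move is 10.3 kcal/mol, that of a gap's move 0.5 kcal/mol; 1.1 kcal/mol or less is the move of eight gaps in ten; the order that is called at B3LYP-D3(BJ)/def2-SVP, in 276 pairs, stands at ωB97M-V/def2-TZVP in 214, is turned round in none and is too close to call in 62; this pair is among those counted. When a further pair of the class is taken up, what the gap is at B3LYP-D3(BJ)/def2-SVP serves as the estimate at ωB97M-V/def2-TZVP, and eight of ten stay within 1.1 kcal/mol of that; the barriers themselves move at least twice as far: 10.3 kcal/mol in the median against 0.5 kcal/mol; the 1.1 kcal/mol comes from the spread of the gaps' moves and says nothing of the error of either level. With 1.1 kcal/mol, the move of this pair's gap lies within the allowance of 1.1 kcal/mol; the pair's order holds: the 3-methoxyphenyl member has the lower barrier at B3LYP-D3(BJ)/def2-SVP and at ωB97M-V/def2-TZVP.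

How often such an estimate holds was counted on some computed cases of the class; for further cases it may hold less often.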